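Which carbon of the alkene ends up bonded to the oxygen of the three-atom partner? Let us put both molecules on the board: `[N-:7]=[N+:6]=[O:9]` and `CC(C)O[CH:1]=[CH2:4]`. We read the labels slowly. The three-atom chain runs N7, N6, O9, with N6 in the middle carrying the positive formal charge and N7 the negative one. The alkene has two carbons joined by a double bond: C1 carries the isopropoxy group and one hydrogen, and C4 is a plain methylene end. If the two outer atoms of the chain each bond to one alkene carbon, a five-membered ring closes, and we have two ways of pairing the atoms.

One pairing runs `[N-:7]=[N+:6]=[O:9].CC(C)O[CH:1]=[CH2:4]>>CC(C)O[C@@H:1]1[N:7]=[N:6][O:9][CH2:4]1`. Here O9-C4 forms and N7-C1 forms, while C4-C1 drops to a single bond and O9-N6 drops to a single bond. The ring that closes is `CC(C)O[C@H]1CON=N1`, with the substituted carbon at nitrogen, and that is the name we give this path. The other pairing runs `[N-:7]=[N+:6]=[O:9].CC(C)O[CH:1]=[CH2:4]>>CC(C)O[C@@H:1]1[O:9][N:6]=[N:7][CH2:4]1`. Here O9-C1 forms and N7-C4 forms, while C1-C4 drops to a single bond and O9-N6 drops to a single bond. The ring is now `CC(C)O[C@H]1CN=NO1`, with the substituted carbon at oxygen, and we call this path by that name. The starting structures are the same, the atoms in the ring are the same, and the partners in the two new bonds are what differ.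

What stays open? We have three questions on the board. How far have the new bonds come at each transition state? How high does each barrier stand above the common starting point? And in what do the two transition states differ?

We take the transition states in turn; the bond orders are of Wiberg's kind, in the IAO basis, at B3LYP-D3(BJ)/def2-SVP. On the path with the substituted carbon at nitrogen, the reacting atoms form a ring of five atoms at the transition state. Looking at the two new bonds, O9-C4 has made 41% of its change in bond order at the transition state of the substituted carbon at nitrogen path, and N7-C1 has made 43% of its change in bond order. On average the two forming bonds stand at 42% of their change in bond order. Now we walk over to the other path, where the reacting atoms also form a ring of five atoms at the transition state. Of the new bonds here, O9-C1 has made 26% of its change in bond order at the transition state of the substituted carbon at oxygen path, and N7-C4 has made 47% of its change in bond order. On average the two forming bonds stand at 37% of their change in bond order.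

Next we want heights. Both paths leave from the same two molecules, and that gives us one zero for both. Unless something else is named, barriers are counted from the separated molecules and given in electronic energy, in the gas phase, at ωB97M-V/def2-TZVP//B3LYP-D3(BJ)/def2-SVP. How high does each saddle point stand? With both paths on one scale, from the substituted carbon at oxygen path to the substituted carbon at nitrogen path the barrier in electronic energy above the separated molecules at ωB97M-V/def2-TZVP//B3LYP-D3(BJ)/def2-SVP in the gas phase goes up by 5.7 kcal/mol, from 26.0 kcal/mol to 31.7 kcal/mol. The substituted carbon at oxygen path is favoured over the substituted carbon at nitrogen path, of the paths computed. The product side comes next, with the two rings side by side: the reaction energy in electronic energy between the separate, relaxed molecules of the two sides at ωB97M-V/def2-TZVP//B3LYP-D3(BJ)/def2-SVP in the gas phase on the substituted carbon at nitrogen path, -9.8 kcal/mol, is higher than that on the substituted carbon at oxygen path, -15.7 kcal/mol.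

Now we ask in what the transition states differ, one question at a time. How evenly do the two new bonds move on each path? The synchronicity at the transition state of the substituted carbon at oxygen path, 0.71, is smaller than that at the transition state of the substituted carbon at nitrogen path, 0.97. On the substituted carbon at oxygen path, which of the two new bonds has come further? N7-C4 is further along than O9-C1 at the transition state of the substituted carbon at oxygen path. And where does each saddle point sit along its own path? The transition state of the substituted carbon at oxygen path is early, whereas the transition state of the substituted carbon at nitrogen path is central. We finish with the barriers from the method that supplied the geometries: the barrier in electronic energy above the separated molecules at B3LYP-D3(BJ)/def2-SVP in the gas phase on the substituted carbon at oxygen path, 20.2 kcal/mol, is lower than that on the substituted carbon at nitrogen path, 26.6 kcal/mol.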